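`C[c:9]1o[c:4](=O)[nH:7][c:5]1N`

Start with the bonds, and keep your eye on four atoms. C4-C9 forms and N7-C4 breaks; these are the two changes that the drawn structures demand. Look at the reactant, `C[c:9]1o[c:4](=O)[nH:7][c:5]1N`. It is a five-membered ring in which C9 carries a methyl group and is joined to the ring oxygen, C4 is the carbonyl carbon between that oxygen and N7, and C5 carries the amino group and links N7 to C9. Now look at the product, `[H]/[N:7]=[C:5](\N)[C:9]1(C)O[C:4]1=O`. What has happened to the ring? C4 has let go of N7 and taken hold of C9, so C4, C9 and the oxygen now make a three-membered ring with the carbonyl group still on C4. Meanwhile N7-C5 rises to a double bond, C5-C9 drops to a single bond, and C5 hangs outside the new ring as a side group on C9. At the saddle point the reacting atoms C4, N7, C5 and C9 form a ring of four atoms.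

The saddle point and the two minima beside it were optimised at B3LYP-D3(BJ)/def2-SVP, and the remaining levels are single points on those structures. Here are your questions. How high is the climb? And how does the number move when you change the level?

One convention you need before any energy: what follows is electronic energy at B3LYP-D3(BJ)/def2-SVP in the gas phase wherever nothing else is named, with each barrier counted from the minimum at the reactant end of the path. At the level of the optimisation itself the calculation gives a barrier of 70.1 kcal/mol in electronic energy above the minimum at the reactant end of the path at B3LYP-D3(BJ)/def2-SVP in the gas phase. Take away the dispersion term and you get a barrier of 69.7 kcal/mol in electronic energy above the minimum at the reactant end of the path at B3LYP/def2-SVP//B3LYP-D3(BJ)/def2-SVP in the gas phase. Change functional and basis set, and the calculation gives a barrier of 70.0 kcal/mol in electronic energy above the minimum at the reactant end of the path at M06-2X/def2-TZVP//B3LYP-D3(BJ)/def2-SVP in the gas phase. The last functional yields a barrier of 68.7 kcal/mol in electronic energy above the minimum at the reactant end of the path at ωB97M-V/def2-TZVP//B3LYP-D3(BJ)/def2-SVP in the gas phase.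

What about the energy of the step as a whole? At the level of the optimisation you find a reaction energy of 37.8 kcal/mol in electronic energy between the minima at the two ends of the path at B3LYP-D3(BJ)/def2-SVP in the gas phase. The single points give a reaction energy of 38.1 kcal/mol in electronic energy between the minima at the two ends of the path at B3LYP/def2-SVP//B3LYP-D3(BJ)/def2-SVP in the gas phase, then a reaction energy of 36.2 kcal/mol in electronic energy between the minima at the two ends of the path at M06-2X/def2-TZVP//B3LYP-D3(BJ)/def2-SVP in the gas phase. The last one comes out as a reaction energy of 34.9 kcal/mol in electronic energy between the minima at the two ends of the path at ωB97M-V/def2-TZVP//B3LYP-D3(BJ)/def2-SVP in the gas phase.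

Now the shifts of the barrier, in the same order. Going from B3LYP-D3(BJ)/def2-SVP to B3LYP/def2-SVP//B3LYP-D3(BJ)/def2-SVP, in electronic energy in the gas phase, moves the barrier, counted from the minimum at the reactant end of the path, by 0.4 kcal/mol, which counts as about the same. Going from B3LYP-D3(BJ)/def2-SVP to M06-2X/def2-TZVP//B3LYP-D3(BJ)/def2-SVP, in electronic energy in the gas phase, moves the barrier, counted from the minimum at the reactant end of the path, by 0.1 kcal/mol, which counts as about the same. Going from B3LYP-D3(BJ)/def2-SVP to ωB97M-V/def2-TZVP//B3LYP-D3(BJ)/def2-SVP, in electronic energy in the gas phase, lowers the barrier, counted from the minimum at the reactant end of the path, by 1.4 kcal/mol.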